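`C[C:5](=[CH2:6])[C:3](C)=[O:9].C1[CH:2]=[CH:4]1`

Methyl groups sit on C5 and C3 in the reaction `C[C:5](=[CH2:6])[C:3](C)=[O:9].C1[CH:2]=[CH:4]1>>C[C:5]1=[C:3](C)[O:9][C@@H:4]2C[C@@H:2]2[CH2:6]1`, where C5 also carries the methylene end C6 and C3 also carries the carbonyl oxygen O9. As drawn, from left to right, this step is a hetero-Diels-Alder reaction of a heterodiene with an alkene. The heterodiene is the open-chain enone `[CH2:6]=[C:5](C)[C:3](C)=[O:9]`, whose double bonds C6-C5 and C3-O9 are joined through the single bond C5-C3. The alkene is cyclopropene, `[CH:4]1=[CH:2]C1`, a three-membered ring in which C2 and C4 are doubly bonded, each bears one hydrogen, and both are bonded to the ring methylene group. The product `C[C:5]1=[C:3](C)[O:9][C@@H:4]2C[C@@H:2]2[CH2:6]1` is bicyclic: a six-membered ring of O9, C3, C5, C6, C2 and C4 shares the edge C2-C4 with a three-membered ring. Two bonds form, C6-C2 and O9-C4. The three double bonds of the reactants are gone: C6-C5, C3-O9 and C2-C4 each drop to a single bond. C5-C3 rises to a double bond, which carries O9 on C3 as an enol ether. The two levels differ in how the energy is computed, not in the structures: the geometries are those of B3LYP-D3(BJ)/def2-SVP; each reaction energy is taken between the separate, relaxed molecules of the two sides; the comparison is of electronic energies in the gas phase. This step's reaction energy is -47.6 kcal/mol at B3LYP/def2-SVP and -53.2 kcal/mol at B3LYP-D3(BJ)/def2-SVP, a shift of -5.6 kcal/mol. For this class (174 counted steps), the median shift is -6.8 kcal/mol and eight of ten fall between -8.8 kcal/mol and -5.6 kcal/mol; this step, one of those counted, lies at the upper end of that span. As to a further step of the class, take 6.8 kcal/mol off its reaction energy at B3LYP/def2-SVP to estimate the one at B3LYP-D3(BJ)/def2-SVP, give or take 2.0 kcal/mol (how far that span reaches from its median); what the margin covers is the shift's spread among the counted steps, not the error of either level. On this step: -47.6 kcal/mol less 6.8 kcal/mol gives -54.4 kcal/mol; the value computed at B3LYP-D3(BJ)/def2-SVP is -53.2 kcal/mol; the two values lie 1.2 kcal/mol apart, inside the margin.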